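Let us put the reactant on the board, `C=[C:7](C)[CH:1](O)[CH:3]=[C:5]=N`, and simply look at what hangs where. C1 is a carbon that bears a hydroxyl group and one hydrogen. On one side it is bonded to C7, the inner carbon of an isopropenyl group, which carries a methyl group and a terminal methylene. On the other side it is bonded to C3, and C3 is doubly bonded to C5, which in turn is doubly bonded to the nitrogen. So C5 is the middle atom of a cumulated unit with a hydrogen-bearing nitrogen at its tip.

Now the product, `[H]/N=[C:5]([C:7](=C)C)/[CH:3]=[CH:1]/O`. The isopropenyl group is intact, but C7 sits on C5. Between the two pictures C7-C1 breaks and C5-C7 forms. C5-C3 drops to a single bond, and C1-C3 rises to a double bond, so that the hydroxyl group stands on an alkene carbon. The nitrogen keeps one double bond to C5. The atoms C1, C3, C5 and C7 make up a ring of four at the saddle point, and C7 is the atom that changes partners.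

What would one expect from the drawings alone? The forecaster reasoned that a carbon shifting from one terminus of a three-carbon array to the other should be intrinsically costly. It thought that three features would soften this. The forecaster argued that C5 should accept a new sigma bond readily. It reasoned that the hydroxyl group on C1 would support the old bond as it weakens, and, mistakenly, that the isopropenyl group would spread out whatever character builds on C7; that carbon is vinylic, so a charge or radical left in its sigma orbital is not conjugated with the double bond. The forecaster judged the product to be the stabler side, so it expected a barrier reduced against an unactivated shift. For the geometry, the forecaster pictured both partial bonds as stretched. It expected C5-C7 to be the longer of the two, and it expected the breaking bond to be further advanced than the forming one.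

Now to the saddle point itself. For the two distances the calculation gives this comparison: C7-C1 at the transition state, 1.88 Å, is longer than C5-C7, 1.80 Å. On the breaking bond, the blind forecast of 2.10 Å for C7-C1 at the transition state came out 0.22 Å too long. On the forming bond, the forecast of 2.20 Å for C5-C7 came out 0.40 Å too long.

Distances tell us only so much, and we want a common scale for the two bonds. A word on terms: by bond order is meant the Wiberg bond order in the IAO basis, by charge the IAO charge, at B3LYP-D3(BJ)/def2-SVP on the data set's geometries. The calculation gives C7-C1 with a bond order of 0.54 at the transition state and C5-C7 with a bond order of 0.59. On how far each has come: C7-C1 has made 45% of its change in bond order, and C5-C7 has made 60% of its change in bond order. On the two changing bonds: the blind forecast that C7-C1 would be further along than C5-C7 at the transition state does not hold: C5-C7 is further along than C7-C1 at the transition state. What about the two bonds inside the three-carbon array? There the calculation gives C5-C3 with a bond order of 1.43 at the transition state and C1-C3 with a bond order of 1.20. As for where the saddle point stands between the two sides, the two forming and breaking bonds have made 52% of their change in bond order on average, and the transition state is central.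

Does the four-membered ring carry much charge? The calculation puts C7 with a charge of -0.04 e at the transition state, beside C5 with a charge of 0.19 e and C1 with a charge of 0.16 e.

Only now do we ask how high this sits. A note on conventions: energies are given in electronic energy at B3LYP-D3/TZVP in the gas phase, unless something else is named, and a barrier is counted from the reactant as the data set optimised it on its own. The energies are the RGD1 data set's own, at B3LYP-D3/TZVP; the set assigned the saddle point to this reaction with a trained classifier and reports no path followed from it at a DFT level; bond orders and charges are ours, at B3LYP-D3(BJ)/def2-SVP on the data set's geometries. The data set lists this step in the opposite direction: the side told here as the reactant is the one that it lists as the product, and the barrier told here is counted from the data set's own energies of the saddle point and of that side. For the climb the calculation gives a barrier in electronic energy at B3LYP-D3/TZVP in the gas phase (above the reactant as the data set optimised it on its own) that comes to 61.6 kcal/mol. On that height, the blind forecast of 36.0 kcal/mol for the barrier in electronic energy at B3LYP-D3/TZVP in the gas phase (above the reactant as the data set optimised it on its own) came out 25.6 kcal/mol too low. How do the two sides compare? The calculation gives a reaction energy of -12.9 kcal/mol in electronic energy at B3LYP-D3/TZVP in the gas phase (between the molecules of the two sides, each as the data set optimised it on its own). For the way back the calculation gives a reverse barrier in electronic energy at B3LYP-D3/TZVP in the gas phase (above the product as the data set optimised it on its own) that comes to 74.5 kcal/mol.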